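The question is which orientation of the two molecules below has the lower barrier when they join, and in what the two transition states differ.

The azide `CS(=O)(=O)[N:5]=[N+:2]=[N-:6]` has a methylsulfonyl group on N5, with N2 in the middle of the chain and N6 bare at its end. The alkyne `CO[C:9]#[C:3]C` has a methoxy group on C9 and a methyl group on C3. Each end of the triple bond thus bears a group, while of the two outer nitrogens only N5 bears one. Two bonds form on each path, and the paths differ in which nitrogen meets which carbon. The methoxy-bearing carbon at terminal nitrogen path, `CS(=O)(=O)[N:5]=[N+:2]=[N-:6].CO[C:9]#[C:3]C>>CO[c:9]1[n:6][n:2][n:5](S(C)(=O)=O)[c:3]1C`, forms N6-C9 and N5-C3 and leads to `COc1nnn(S(C)(=O)=O)c1C`. The methoxy-bearing carbon at substituted nitrogen path, `CS(=O)(=O)[N:5]=[N+:2]=[N-:6].CO[C:9]#[C:3]C>>CO[c:9]1[n:5](S(C)(=O)=O)[n:2][n:6][c:3]1C`, forms N5-C9 and N6-C3 and leads to `CO[c:9]1[c:3](C)[n:6][n:2][n:5]1S(C)(=O)=O`. Each product is a five-membered ring of three nitrogens and two carbons. The methoxy-bearing ring carbon is bonded to N6 in one product and to N5, with its sulfonyl group, in the other.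

The forecaster reasoned that the sulfonyl group would pull density out of N5 and would leave N6 as the nitrogen best able to accept electrons. It reasoned that the lone pair on the methoxy oxygen would push density onto C3, and that C3 would be the nucleophilic end of the triple bond, while C9 would be comparatively electrophilic. The forecaster argued that C3 should therefore pair with N6 and that N5 should close onto C9. The forecaster reasoned that the opposite orientation would have to fight the polarity of the developing bonds. The forecaster expected that the methoxy-bearing carbon at substituted nitrogen path would have the lower barrier, and it guessed a definite gap between the two.

What follows is electronic energy at ωB97M-V/def2-TZVP on geometries from B3LYP-D3(BJ)/def2-SVP in the gas phase, with each barrier counted from the separated molecules, wherever nothing else is named. The blind forecast that the methoxy-bearing carbon at substituted nitrogen path would have the lower barrier holds: the barrier in electronic energy above the separated molecules at ωB97M-V/def2-TZVP//B3LYP-D3(BJ)/def2-SVP in the gas phase on the methoxy-bearing carbon at terminal nitrogen path, 22.0 kcal/mol, is higher than that on the methoxy-bearing carbon at substituted nitrogen path, 14.9 kcal/mol. On the size of the separation, the blind forecast of 4.0 kcal/mol for the gap by which the methoxy-bearing carbon at substituted nitrogen path would lie below the other, both barriers taken in electronic energy above the separated molecules at ωB97M-V/def2-TZVP//B3LYP-D3(BJ)/def2-SVP in the gas phase, came out 3.1 kcal/mol too small.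

The transition states come next, and for them the charges are IAO charges and the bond orders are of Wiberg's kind, in the IAO basis, at B3LYP-D3(BJ)/def2-SVP. How far have the new bonds come on each path? N5-C3 has covered 18% of the way to its product bond order at the transition state of the methoxy-bearing carbon at terminal nitrogen path, and N6-C9 has covered 23% of the way to its product bond order. The other orientation pairs the same nitrogens with the opposite carbons. N5-C9 has covered 10% of the way to its product bond order at the transition state of the methoxy-bearing carbon at substituted nitrogen path, and N6-C3 has covered 28% of the way to its product bond order. At the transition state of the methoxy-bearing carbon at substituted nitrogen path, N6-C3 is further along than N5-C9. As to where each saddle point stands on its path, the transition state is early in both paths.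

Setting the two barriers side by side, the barrier in electronic energy above the separated molecules at ωB97M-V/def2-TZVP//B3LYP-D3(BJ)/def2-SVP in the gas phase of the methoxy-bearing carbon at substituted nitrogen path lies 7.1 kcal/mol below that of the methoxy-bearing carbon at terminal nitrogen path. On these numbers, the methoxy-bearing carbon at substituted nitrogen path is favoured over the methoxy-bearing carbon at terminal nitrogen path, of the paths computed. For comparison, with the energies taken from the method of the geometries, the barrier in electronic energy above the separated molecules at B3LYP-D3(BJ)/def2-SVP in the gas phase on the methoxy-bearing carbon at terminal nitrogen path, 14.9 kcal/mol, is higher than that on the methoxy-bearing carbon at substituted nitrogen path, 7.3 kcal/mol.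

What about the two products? Once the ring has closed on each path, the reaction energy in electronic energy between the separate, relaxed molecules of the two sides at ωB97M-V/def2-TZVP//B3LYP-D3(BJ)/def2-SVP in the gas phase on the methoxy-bearing carbon at terminal nitrogen path, -74.5 kcal/mol, is lower than that on the methoxy-bearing carbon at substituted nitrogen path, -69.3 kcal/mol.

The remaining contrast lies in the charges on the atoms that bond. At the alkyne carbons one path shows -0.04 e on C3 at the transition state of the methoxy-bearing carbon at terminal nitrogen path and 0.12 e on C9. The other path shows 0.20 e on C9 at the transition state of the methoxy-bearing carbon at substituted nitrogen path and -0.10 e on C3. Turning to the bare end of the azide, the charge on N6 at the transition state of the methoxy-bearing carbon at terminal nitrogen path, -0.13 e, and that at the transition state of the methoxy-bearing carbon at substituted nitrogen path, -0.11 e, are about the same. At the nitrogen that bears the sulfonyl group, the charge on N5 at the transition state of the methoxy-bearing carbon at terminal nitrogen path, -0.49 e, is more positive than that at the transition state of the methoxy-bearing carbon at substituted nitrogen path, -0.55 e.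

Does the charge on N5 go along with the barrier in this pair?

In this pair the lower barrier in electronic energy above the separated molecules at ωB97M-V/def2-TZVP//B3LYP-D3(BJ)/def2-SVP in the gas phase goes with the more negative charge on N5 at the transition state.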